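Bonds first: in `F[C:9]1=[CH:7][C@@H:5]2[CH:2]=[CH:10][C@H:11]1[CH2:6][CH2:8]2>>F[c:9]1[cH:7][cH:5][cH:2][cH:10][cH:11]1.[CH2:6]=[CH2:8]`, C5-C8 and C11-C6 have to break. The step drawn here, read from left to right, is a retro-Diels-Alder loss of an alkene from a bicyclooctadiene to an arene. The reactant is a bicyclic diene with one fluorine, and its bridgeheads C5 and C11 each carry one hydrogen. Three bridges join them: C7 and C9, drawn with a double bond, with the fluorine on C9, the carbon next to C11; C2 and C10, also drawn with a double bond; and the saturated pair C6 and C8, a methylene group each. Cut free from the bridgeheads, C6-C8 rises to a double bond and leaves as ethene. What is new in the other product, fluorobenzene, is its six-membered benzene ring, in which C5 and C11 now bear one hydrogen and two ring neighbours each. Both barriers are electronic energies in the gas phase, counted from the reactant at its lowest located minimum, on geometries from B3LYP-D3(BJ)/def2-SVP. This step's barrier reads 32.3 kcal/mol at M06-2X/def2-TZVP and 35.3 kcal/mol at ωB97M-V/def2-TZVP, a move by +3.0 kcal/mol. The 124 steps of its class computed alike show +3.2 kcal/mol in the median for that change, eight of ten between +2.9 kcal/mol and +3.5 kcal/mol: this step lies inside that span. A next step of this class computed alike: its barrier at M06-2X/def2-TZVP plus the class's median, give or take 0.3 kcal/mol, is what to expect at ωB97M-V/def2-TZVP: it held in eight of ten or more of these steps. Taken as it is, this step's barrier at M06-2X/def2-TZVP misses the one at ωB97M-V/def2-TZVP by 3.0 kcal/mol; with the median added the sum reads 35.5 kcal/mol and misses by 0.2 kcal/mol: within the allowance. This step is one of the 124 steps counted.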